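At the reactant end of the path two separate molecules lie side by side in a complex: the azide `N#CCN=[N+]=[N-]` and the alkyne `C#CC1CC1`. With labels on the reacting atoms they are `N#CC[N:7]=[N+:1]=[N-:6]` and `C1CC1[C:8]#[CH:5]`. In the azide, N7 carries the cyanomethyl group and is joined to the central N1, which bears the formal positive charge; N1 is joined in turn to the terminal N6, which bears the formal negative charge. In the alkyne, C8 carries the cyclopropyl ring and C5 carries the single hydrogen atom. The product is `N#CC[n:7]1[n:1][n:6][c:8](C2CC2)[cH:5]1`. Its new ring has five members, three nitrogen atoms and two carbon atoms, and it is a triazole.

Reading the drawn structures against each other gives the list of changes. N7-C5 forms, joining the substituted nitrogen to the carbon that carries hydrogen. N6-C8 forms, joining the terminal nitrogen to the carbon that carries the cyclopropyl ring. The cyano group, the methylene link and the cyclopropyl ring appear unchanged on both sides of the equation.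

Several questions remain open. Does the ring close in a single passage, or does the path pause at an intermediate? Where on the path does the energy reach its top, and how high is that top? How far have the two new bonds come at that place?

Two conventions are needed for the walk along the path: bond orders are Wiberg bond orders in the IAO basis and charges are IAO charges, and energies are given in electronic energy at B3LYP-D3(BJ)/def2-SVP in the gas phase, unless something else is named, and a barrier is counted from the complex of the two partners.

The place to look at the start of the stretch is the pair of gaps between the ends of the azide and the two alkyne carbons: at 1% of the stretch of the path in which the bonds change the electronic energy at B3LYP-D3(BJ)/def2-SVP in the gas phase is 12.5 kcal/mol above the complex of the two partners, with N7-C5 at 2.48 Å (bond order 0.07), N6-C8 at 2.55 Å (0.06).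

The next thing to locate is the top of the profile. According to the calculation, the transition state lies at 29% of the stretch of the path in which the bonds change. On the extent of bond change there, judged by how far the bond changes have come, the transition state is early. The height of this saddle point is a barrier in electronic energy above the complex of the two partners at B3LYP-D3(BJ)/def2-SVP in the gas phase that comes to 18.5 kcal/mol. A single-point energy on the same geometry gives a barrier in electronic energy above the complex of the two partners at ωB97M-V/def2-TZVP//B3LYP-D3(BJ)/def2-SVP in the gas phase that comes to 22.4 kcal/mol.

How do the two new bonds compare at the saddle point? In the optimised structure, at the transition state, N7-C5 and N6-C8 are about equally far along. As for the question of an intermediate, the path runs in one stage.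

What remains is the product end, where the same two contacts are part of the five-membered ring and their lengths and bond orders can be read beside the energy: at 96% of the stretch of the path in which the bonds change the electronic energy at B3LYP-D3(BJ)/def2-SVP in the gas phase is 49.0 kcal/mol below the complex of the two partners, with N7-C5 at 1.47 Å (bond order 1.15), N6-C8 at 1.43 Å (1.21).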